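What has to be known starts with the drawing: `CC(C)C[S@@:1](=O)[O:8][CH2:6][C:9](Cl)=[CH2:3]>>CC(C)C[S:1](=O)([CH2:3][C:9](Cl)=[CH2:6])=[O:8]`. On the left, S1 carries the isobutyl group and a doubly bonded oxygen, and its third neighbour is O8. O8 is bonded to the methylene carbon C6, and C6 to C9. C9 bears the chlorine and is doubly bonded to the terminal methylene carbon C3. Now compare the two sides. C3-S1 forms and C6-O8 breaks. C9-C6 rises to a double bond, C3-C9 drops to a single bond, and O8-S1 rises to a double bond. The chlorine stays on C9 and the isobutyl group stays on S1. At the transition state, S1, O8, C6, C9 and C3 form a ring of five atoms.

The step drawn here, read from left to right, is a [2,3] rearrangement of an allyl sulfinate to an allyl sulfone.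

A careful reader now has several questions. How high is the saddle point of this step? Is that height a single number, or does it depend on how it is counted? How far does it move when the same structures are taken to another level? And where does the step end?

Any height needs its terms stated, and here unless something else is named, barriers are counted from the reactant at its lowest located minimum and given in electronic energy, in the gas phase, at ωB97M-V/def2-TZVP//B3LYP-D3(BJ)/def2-SVP. For this saddle point the calculation finds a 38.1 kcal/mol barrier in electronic energy above the reactant at its lowest located minimum at ωB97M-V/def2-TZVP//B3LYP-D3(BJ)/def2-SVP in the gas phase.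

What becomes of that height on the same geometries at other levels? Keeping the structures of the saddle point and of the minima on both sides as B3LYP-D3(BJ)/def2-SVP gave them, the barrier in electronic energy above the reactant at its lowest located minimum in the gas phase is 37.4 kcal/mol at B3LYP-D3(BJ)/def2-SVP, 30.8 kcal/mol at B3LYP-D3(BJ)/def2-TZVP, 43.4 kcal/mol at M06-2X/6-311+G(d,p), 37.1 kcal/mol at ωB97X-D/def2-TZVP and 38.1 kcal/mol at ωB97M-V/def2-TZVP.

Each of these figures can be set against the level that produced the structures, one comparison at a time. With B3LYP-D3(BJ)/def2-SVP as the reference, B3LYP-D3(BJ)/def2-TZVP//B3LYP-D3(BJ)/def2-SVP gives a barrier, counted from the reactant at its lowest located minimum, that is 6.6 kcal/mol lower, in electronic energy in the gas phase. The second comparison brings in another functional, and with B3LYP-D3(BJ)/def2-SVP as the reference, M06-2X/6-311+G(d,p)//B3LYP-D3(BJ)/def2-SVP gives a barrier, counted from the reactant at its lowest located minimum, that is 6.0 kcal/mol higher, in electronic energy in the gas phase. One more remains to be checked, and with B3LYP-D3(BJ)/def2-SVP as the reference, ωB97X-D/def2-TZVP//B3LYP-D3(BJ)/def2-SVP moves the barrier, counted from the reactant at its lowest located minimum, by no more than 0.3 kcal/mol, in electronic energy in the gas phase: the two values count as about the same.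

That leaves the question of where the step leads. The path shows a 1.7 kcal/mol reaction energy in electronic energy between the minima at the two ends of the path at B3LYP-D3(BJ)/def2-SVP in the gas phase. The same path carries a -10.6 kcal/mol reaction energy in electronic energy between the minima at the two ends of the path at ωB97M-V/def2-TZVP//B3LYP-D3(BJ)/def2-SVP in the gas phase.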